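`C[c:11]1[n:3][cH:4][cH:1][n:5][n:6]1.CN(C)/[CH:9]=[CH:2]/C=O`

Notes to self on this step. One reactant is a six-membered ring of three nitrogens and three carbons. In it C11 carries a methyl group and sits between N3 and N6, while C1 carries only hydrogen and has C4 and N5 as neighbours. On the other reactant C9 carries the dimethylamino group, C2 carries the formyl group, and a double bond joins the two carbons. The step as drawn: `C[c:11]1[n:3][cH:4][cH:1][n:5][n:6]1.CN(C)/[CH:9]=[CH:2]/C=O>>CN(C)[C@@H:9]1[C@H:1]2[CH:4]=[N:3][C@:11](C)([N:6]=[N:5]2)[C@H:2]1C=O`. The step drawn here, read from left to right, is a Diels-Alder reaction of an azine with an alkene. Two bonds form, C11-C2 and C1-C9, and C2-C9 drops to a single bond. The product is a bicycle with C11 and C1 at the bridgeheads. Three bridges join them: C2-C9, N3-C4 and N6-N5, the last two drawn double.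

From these groups the forecaster reasoned, mistakenly, that the dimethylamino group would make C9 the nucleophilic end, which in this enamine is C2. It thought, probably wrongly, that C11 would be the less electrophilic ring carbon, with the methyl group on it; flanked by nitrogens, C11 is likely to be more electrophilic than C1. It reasoned, also mistakenly, that the formyl group would pull density from C2, so that C2 should be the weaker nucleophilic end; that group draws π density mainly from C9, leaving C2 the more nucleophilic. The forecaster expected C1-C9 to change ahead of C11-C2. It pictured one transition state and a single stage. The forecaster reasoned that a small frontier orbital gap should keep the barrier down, and it expected the ring to give some of that back by losing its stabilisation. With nucleophilic attack in charge, the transition state should come early, before much of the second bond had formed.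

Now to the calculation itself: energies are given in electronic energy at B3LYP-D3(BJ)/def2-SVP in the gas phase, unless something else is named, and a barrier is counted from the complex of the two partners. Also, the bond orders are of Wiberg's kind, in the IAO basis. For the atoms C11, C2, C1 and C9 the calculation finds that at 2% of the stretch of the path in which the bonds change the electronic energy at B3LYP-D3(BJ)/def2-SVP in the gas phase is 13.3 kcal/mol above the complex of the two partners, with C11-C2 at 2.51 Å (bond order 0.07), C1-C9 at 2.76 Å (0.04).

Where does the transition state lie? The transition state comes at 53% of the stretch of the path in which the bonds change. The blind forecast that the transition state would be early does not hold: the two forming bonds have made 48% of their change in bond order at the transition state, on average: by that measure (under 40% early, over 60% late) it is central; where it lies on the way, in per cent of the stretch, is another measure.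

Do C11-C2 and C1-C9 change together or one after the other? The blind forecast that C1-C9 would change before C11-C2 along the path does not hold: along the path C1-C9 lags behind C11-C2. Read bond by bond, C11-C2 reaches half of its change at 43% of the stretch of the path in which the bonds change, and C1-C9 reaches half of its change at 70% of that stretch. The blind forecast that the path would run in one stage holds: the path has a single stage.

How high is the climb? It comes out as a barrier of 32.2 kcal/mol in electronic energy above the complex of the two partners at ωB97M-V/def2-TZVP//B3LYP-D3(BJ)/def2-SVP in the gas phase. Beside it stands a barrier of 32.3 kcal/mol in electronic energy above the complex of the two partners at B3LYP-D3(BJ)/def2-SVP in the gas phase. The blind forecast of 14.0 kcal/mol for the barrier in electronic energy above the complex of the two partners at B3LYP-D3(BJ)/def2-SVP in the gas phase came out 18.3 kcal/mol too low.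

Then back to C11-C2 and C1-C9, for which at 76% of the stretch of the path in which the bonds change the electronic energy at B3LYP-D3(BJ)/def2-SVP in the gas phase is 29.2 kcal/mol above the complex of the two partners, with C11-C2 at 1.65 Å (bond order 0.82), C1-C9 at 2.06 Å (0.51). At 76% of that stretch the path is not yet at its end: the energy there lies 13.0 kcal/mol above the minimum at the product end of the path. The calculation gives a 16.2 kcal/mol reaction energy in electronic energy between the minima at the two ends of the path at B3LYP-D3(BJ)/def2-SVP in the gas phase. B3LYP-D3(BJ)/def2-SVP puts this step's reaction energy too high: on the same geometries ωB97M-V/def2-TZVP gives +7.1 kcal/mol.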